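Which bonds have to be made, and which have to be broken, in `CC[CH:2]=[N+:5]=[N-:6].C[C:4](C)=[CH2:9]>>CC[C@H:2]1[N:5]=[N:6][CH2:9][C:4]1(C)C`?

The step drawn here, read from left to right, is a 1,3-dipolar cycloaddition of a diazo compound to an alkene.

Two bonds have to be made: C2-C4 and N6-C9. No bond has to be broken outright. C2-N5 drops to a single bond, and C4-C9 drops to a single bond.

What does the diazo compound bring to these changes? Its reacting part is a chain of three atoms, C2, N5 and N6. C2 carries one hydrogen and an ethyl group, and a double bond joins it to N5. N5 bears a formal positive charge and is joined by a second double bond to N6. N6 stands at the end of the chain, bears a formal negative charge and carries no substituent.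

What does the alkene bring? Its double bond joins C4 and C9, and its two ends differ as drawn. C4 carries two methyl groups. C9 is a methylene end with two hydrogens.

Which end meets which? The carbon end of the diazo chain, C2, takes the carbon with the two methyl groups, C4, through the new bond C2-C4. The nitrogen end, N6, takes the methylene end, C9, through the new bond N6-C9.

What do the reacting atoms form at the saddle point? C2, N5, N6, C9 and C4 form a ring of five atoms there.

What is new in the product? It holds a five-membered ring of three carbons and two neighbouring nitrogens, and neither nitrogen bears a formal charge any more. C2 is drawn as a stereocentre, with its ethyl group and its hydrogen. C4 now bears four carbon neighbours.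

Counted from the separated molecules; in this class two molecules meet at the saddle point; all at B3LYP-D3(BJ)/def2-SVP, geometries and harmonic frequencies too, as ideal gases at 298.15 K and 1 atm each. From electronic to Gibbs free energy a barrier adds three changes: zero-point energy, thermal enthalpy, and entropy times minus the temperature. A correction of +14.5 kcal/mol leads from 14.5 kcal/mol in electronic energy to 29.0 kcal/mol in free energy. By itself the entropy term is +13.7 kcal/mol: two molecules that moved freely are one unit at the saddle point, and that motion is now vibration. Four in five of 641 counted reactions of the class show a correction from +13.4 kcal/mol to +15.5 kcal/mol, median +14.4 kcal/mol; here it lies inside that range. What to try on a further reaction of the class: add 14.4 kcal/mol, allow a margin of 1.1 kcal/mol; at least four cases in five stayed inside that. Here: 28.9 kcal/mol by the sum, 29.0 kcal/mol by the calculation: 0.1 kcal/mol apart, inside the margin.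

How often such an estimate holds was counted on some computed cases of the class; for further cases it may hold less often.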